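`CC(C)C[C:6]1=[CH:5][CH2:1]N(C)[CH2:9]1>>CC(C)C[c:6]1[cH:5][cH:1]n(C)[cH:9]1.[H][H]`

`CN1[CH2:1][CH:5]=[CH:6][CH2:9]1>>Cn1[cH:1][cH:5][cH:6][cH:9]1.[H][H]`

Taken from left to right as drawn, the one reaction is a loss of dihydrogen from a five-membered ring (a 1,4-elimination across the ring) and so is the other.

One group separates the two reactions: on C6 the isobutyl member carries an isobutyl group where the hydrogen member carries a hydrogen atom. The left-hand side of each reaction is a single molecule, a five-membered ring built from C1, C5, C6, C9 and a nitrogen bearing a methyl group. C1 and C9 are ring methylene carbons, each with two hydrogens, and C5-C6 is the double bond of the ring. The right-hand side of each reaction is two molecules: dihydrogen and a pyrrole ring with a methyl group on nitrogen. H1-C1 and C9-H9 break, and H1-H9 forms. With the pyrrole drawn in alternating bonds, C1-C5 rises to a double bond, C6-C9 rises to a double bond, and C5-C6 drops to a single bond. The changed group stands on C6 on both sides. The hydrogens that leave sit on C1 and C9, and C6 carries neither of them. C6 is bonded to C9, the atom that gives up H9, and lies two bonds from C1, the atom that gives up H1. C6 is also an end of both C5-C6 and C6-C9.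

One definition serves both members: right-hand side less left-hand side, taken between the separate, relaxed molecules of the two sides; neither the kind of energy nor the medium changes: each number is an electronic reaction energy in the gas phase; lower means more negative or less positive, and a lower member is named only where the two differ by more than 1.0 kcal/mol; the same structures, those optimised at B3LYP-D3(BJ)/def2-SVP, are used at both levels.

Taken at B3LYP-D3(BJ)/def2-SVP, the reaction energy is 5.6 kcal/mol in the isobutyl member's case and 3.6 kcal/mol in the hydrogen member's; the hydrogen member's reaction energy is the lower of the two, by 2.0 kcal/mol.

At ωB97M-V/def2-TZVP the reaction energy of the isobutyl member is 7.4 kcal/mol and that of the hydrogen member 5.3 kcal/mol; the hydrogen member's reaction energy is the lower of the two, by 2.1 kcal/mol.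

The difference, the hydrogen member's reaction energy less the isobutyl member's, is itself a reaction energy: that of a formal exchange, the hydrogen member's reaction run forwards and the isobutyl member's run backwards.

The isobutyl member's reaction energy shifts by +1.8 kcal/mol between B3LYP-D3(BJ)/def2-SVP and ωB97M-V/def2-TZVP; the hydrogen member's shifts by +1.7 kcal/mol; with its sign, the difference is -2.0 kcal/mol before and -2.1 kcal/mol after the change, 0.1 kcal/mol apart.

Within the class (213 counted pairs from 178 reactions), 0.1 kcal/mol is the median size of a difference's change, 1.5 kcal/mol that of a reaction energy's shift; in eight pairs out of ten the change is 0.3 kcal/mol or less; for the 88 pairs that can be ranked at B3LYP-D3(BJ)/def2-SVP, the ranking at ωB97M-V/def2-TZVP is the same in 83, reversed in none and too close to call in 5; this pair is part of that count.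

Looking ahead to the next pair of this class, carry the difference at B3LYP-D3(BJ)/def2-SVP over unchanged; eight times out of ten the difference at ωB97M-V/def2-TZVP lies within 0.3 kcal/mol of that; in 83 of the 88 ranked pairs the lower member stays the same; one reaction energy alone shifts by 1.5 kcal/mol in the median, at least double the 0.1 kcal/mol of a difference; the counts compare one setting with the other and give no verdict on either level.

This pair: a change of 0.1 kcal/mol in the difference, within the 0.3 kcal/mol that covers eight pairs in ten; at B3LYP-D3(BJ)/def2-SVP as at ωB97M-V/def2-TZVP, the lower reaction energy belongs to the hydrogen member.

How often such an estimate holds was counted on some computed cases of the class; for further cases it may hold less often.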